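Two bonds must form and one must break across `COC(C[C:7]#[CH:2])OC.C1CO[BH:6]O1>>COC(C[C:7](=[CH2:2])[B:6]1OCCO1)OC`. C7-B6 forms and C2-H6 forms, while B6-H6 breaks. In the alkyne, C7 is bonded to the methylene group that leads on to the carbon with the two methoxy groups, and C2 is the terminal carbon with its one hydrogen. In the product, C2 has become a methylene end and C7 carries the boron. The borane's ring holds five atoms, two of them oxygen, and it stays whole in the drawn product.

The step drawn here, read from left to right, is a hydroboration of an alkyne by a free monomeric borane, boron and hydrogen adding to one side over four centres.

One saddle point stands between these two ends of the path. How high is it, and how many correct numbers can be quoted for that one height?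

Any height needs a convention, and the one used from here on is this: here the level is ωB97M-V/def2-TZVP//B3LYP-D3(BJ)/def2-SVP in the gas phase, energies are told in electronic energy and a barrier is measured from the separated molecules, save where something else is named. Under that convention, the step has a barrier of 32.6 kcal/mol in electronic energy above the separated molecules at ωB97M-V/def2-TZVP//B3LYP-D3(BJ)/def2-SVP in the gas phase.

Does the number stay put when the geometries stay put and the energy method changes? The saddle point and its neighbouring minima can be kept exactly as they are and evaluated anew. One set of structures, the saddle point and the minima on both sides as optimised at B3LYP-D3(BJ)/def2-SVP, gives a barrier in electronic energy above the separated molecules in the gas phase of 29.2 kcal/mol at B3LYP-D3(BJ)/def2-SVP, 35.6 kcal/mol at B3LYP-D3(BJ)/def2-TZVP, 30.3 kcal/mol at M06-2X/6-31G(d), 22.5 kcal/mol at PBE0-D3(BJ)/def2-SVP and 32.6 kcal/mol at ωB97M-V/def2-TZVP.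

How far does each of these stand from the level that produced the geometries? Take the comparison one level at a time. Keeping the functional of the geometries, set against B3LYP-D3(BJ)/def2-SVP, B3LYP-D3(BJ)/def2-TZVP//B3LYP-D3(BJ)/def2-SVP raises the barrier, counted from the separated molecules, by 6.4 kcal/mol; both barriers are in electronic energy in the gas phase. The next comparison changes both functional and basis set: set against B3LYP-D3(BJ)/def2-SVP, M06-2X/6-31G(d)//B3LYP-D3(BJ)/def2-SVP raises the barrier, counted from the separated molecules, by 1.1 kcal/mol; both barriers are in electronic energy in the gas phase. The third keeps the basis set of the geometries and changes the functional: set against B3LYP-D3(BJ)/def2-SVP, PBE0-D3(BJ)/def2-SVP//B3LYP-D3(BJ)/def2-SVP lowers the barrier, counted from the separated molecules, by 6.7 kcal/mol; both barriers are in electronic energy in the gas phase.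

Where does the step lead, then, with the alkenyl boron compound at the far end of the path?

The step has a reaction energy that comes to -44.5 kcal/mol in electronic energy between the minima at the two ends of the path at B3LYP-D3(BJ)/def2-SVP in the gas phase.

The path has a reaction energy that comes to -42.4 kcal/mol in electronic energy between the minima at the two ends of the path at ωB97M-V/def2-TZVP//B3LYP-D3(BJ)/def2-SVP in the gas phase.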